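Exam question: describe how the reaction `COC(=O)C[N+:1](=[CH2:5])[O-:9].CCC[CH:7]=[CH2:2]>>CCC[C@H:7]1[CH2:5][N:1](CC(=O)OC)[O:9][CH2:2]1` runs along its path from the reactant end to the product end.

The step drawn here, read from left to right, is a 1,3-dipolar cycloaddition of a nitrone to an alkene.

Start at the reactant end, with the two partners as drawn. The nitrone `COC(=O)C[N+:1](=[CH2:5])[O-:9]` has N1 at its centre. N1 carries the formal positive charge, is doubly bonded to C5, a methylene carbon, and singly bonded to O9, which carries the formal negative charge. The third substituent on N1 is a methylene group bearing the methyl ester. The alkene `CCC[CH:7]=[CH2:2]` has a double bond between C7 and C2, with the propyl group and one hydrogen on C7, and C2 as the methylene end.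

Comparing the two sides of the drawing, two bonds form: C5-C7 and O9-C2. C5-N1 drops to a single bond, and C7-C2 drops to a single bond. C7 is joined to C5 and C2 to O9, so a ring closes. The product `CCC[C@@H:7]1[CH2:2][O:9][N:1](CC(=O)OC)[CH2:5]1` holds a five-membered ring that runs through N1, O9, C2, C7 and C5, with the ester side chain on N1 and the propyl group on C7. C7 ends up with four different groups, namely propyl, hydrogen, C5 and C2, and the drawn product gives it a defined configuration. The transition state of this path is the exo one, with the propyl group as reference, and in it the reacting atoms form a ring of five atoms.

From here on, unless something else is named, barriers are counted from the complex of the two partners and given in electronic energy, in the gas phase, at B3LYP-D3(BJ)/def2-SVP. Also, by bond order is meant the Wiberg bond order in the IAO basis, by charge the IAO charge.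

Now look at the atoms that carry the new bonds, C5 with C7 and O9 with C2. At 25% of the stretch of the path in which the bonds change, the electronic energy at B3LYP-D3(BJ)/def2-SVP in the gas phase is 9.4 kcal/mol above the complex of the two partners, with C5-C7 at 2.53 Å (bond order 0.12), O9-C2 at 2.44 Å (0.11).

Where does the transition state lie? The transition state comes at 51% of the stretch of the path in which the bonds change.

What do C5-C7 and O9-C2 show at that point? At 51% of the stretch of the path in which the bonds change, the electronic energy at B3LYP-D3(BJ)/def2-SVP in the gas phase is 13.9 kcal/mol above the complex of the two partners, with C5-C7 at 2.17 Å (bond order 0.38), O9-C2 at 2.17 Å (0.33).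

How far have the bond changes come at the transition state? Judged by how far the bond changes have come at the transition state, 37% on average (under 40% early, over 60% late), the transition state is early; the per cent of the stretch says where it lies on the way, which is another measure.

How high is the barrier? The calculation gives a barrier of 13.9 kcal/mol at B3LYP-D3(BJ)/def2-SVP in the gas phase, in electronic energy, above the complex of the two partners. Beside it stands a barrier of 16.5 kcal/mol at ωB97M-V/def2-TZVP//B3LYP-D3(BJ)/def2-SVP in the gas phase, in electronic energy, above the complex of the two partners.

Along the path the bonds change in one stage.

Look again at C5 and C7, and at O9 and C2. At 97% of the stretch of the path in which the bonds change, the electronic energy at B3LYP-D3(BJ)/def2-SVP in the gas phase is 16.1 kcal/mol below the complex of the two partners, with C5-C7 at 1.62 Å (bond order 0.93), O9-C2 at 1.63 Å (0.86).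

The path goes on beyond the point at 97% of that stretch: the energy there is still 10.2 kcal/mol above the minimum at the product end of the path. The whole path carries a reaction energy of -26.3 kcal/mol at B3LYP-D3(BJ)/def2-SVP in the gas phase, in electronic energy, between the minima at the two ends of the path.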